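As drawn, `[BH3-:4][NH3+:8].Cc1ccc(/[CH:2]=[N:5]/C)cc1>>[BH2:4][NH2:8].Cc1ccc([CH2:2][NH:5]C)cc1` places a para-methylphenyl ring and one hydrogen on C2 of the imine `C/[N:5]=[CH:2]/c1ccc(C)cc1`, a methyl group on N5, and three hydrogens each on B4 and N8 of the amine borane `[BH3-:4][NH3+:8]`. As drawn, from left to right, this step is a transfer of two hydrogens from an amine borane to an imine. In the amine borane, B4 and N8 are joined by a single bond; B4 bears a formal negative charge and N8 a formal positive charge. H4 is one of the three hydrogens on B4, and H8 is one of the three on N8. In the imine, C2 and N5 are joined by a double bond, and neither atom has a formal charge. H4 passes from B4 to C2: B4-H4 breaks and H4-C2 forms. H8 passes from N8 to N5: H8-N8 breaks and H8-N5 forms. C2-N5 drops to a single bond. Two neutral molecules stand on the product side. One is `[BH2:4][NH2:8]`, with two hydrogens on B4 and two on N8. The other is the amine `C[NH:5][CH2:2]c1ccc(C)cc1`, in which C2 is a methylene carbon between the ring and N5, and N5 bears the former H8 beside its methyl group. All energies are electronic energies in the gas phase; one set of geometries, optimised at B3LYP-D3(BJ)/def2-SVP, serves both levels; by reaction energy is meant the difference between the separate, relaxed molecules of the two sides. At B3LYP-D3(BJ)/def2-SVP this step's reaction energy is -23.1 kcal/mol; at B3LYP-D3(BJ)/def2-TZVP it is -22.5 kcal/mol; that is a shift of +0.6 kcal/mol. Among the 127 steps counted for this class, the shift has its median at +1.1 kcal/mol; +0.5 kcal/mol to +1.8 kcal/mol holds eight of ten; among those counted, this step lies inside that span. Given a further step of the class, the class's rule gives its reaction energy at B3LYP-D3(BJ)/def2-TZVP as the one at B3LYP-D3(BJ)/def2-SVP plus 1.1 kcal/mol; the margin is 0.7 kcal/mol, that span's farthest reach from its median; such a margin covers the move from one level to the other and says nothing of the error left at the second. On this step: -23.1 kcal/mol plus 1.1 kcal/mol gives -22.0 kcal/mol, where B3LYP-D3(BJ)/def2-TZVP gives -22.5 kcal/mol, 0.5 kcal/mol away, inside the margin.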